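`C[Si](C)(C)[C:8](=[O:5])[CH:9]=[C:3]=[O:2].CO[C:7]#[CH:6]`

A trimethylsilyl group sits on C8 and a methoxy group on C7 in the step `C[Si](C)(C)[C:8](=[O:5])[CH:9]=[C:3]=[O:2].CO[C:7]#[CH:6]>>CO[c:7]1[c:3](=[O:2])[cH:9][c:8]([Si](C)(C)C)[o:5][cH:6]1`. The step drawn here, read from left to right, is a [4+2] cycloaddition of an alpha-oxoketene with an alkyne to a 4H-pyran-4-one. The alpha-oxoketene `C[Si](C)(C)[C:8](=[O:5])[CH:9]=[C:3]=[O:2]` is an open chain: C8 carries the silyl group and the carbonyl oxygen O5, and it is joined through C9, which bears one hydrogen, to the ketene carbon C3, itself doubly bonded to both C9 and O2. The alkyne `[CH:6]#[C:7]OC` has a triple bond between C7, which carries the methoxy group, and C6, which carries one hydrogen. The right side is a single molecule, the product `CO[c:7]1[cH:6][o:5][c:8]([Si](C)(C)C)[cH:9][c:3]1=[O:2]`, with a six-membered ring of five carbons and one oxygen. Two bonds are new on the product side: O5-C6 links the oxygen of the silyl-bearing carbonyl group to the hydrogen-bearing end of the alkyne, and C3-C7 links the ketene carbon to the methoxy-bearing end. No pair of bonded atoms is parted in the drawing. O5-C8 drops to a single bond, and C9-C3 drops to a single bond. C8-C9 rises to a double bond. C6-C7, triple in the alkyne, is a double bond in the ring. Electronic energies in the gas phase are used throughout; reaction energies are differences between the separate, relaxed molecules of the two sides; one set of geometries, optimised at B3LYP-D3(BJ)/def2-SVP, serves both levels. At B3LYP-D3(BJ)/def2-SVP this step's reaction energy is -70.6 kcal/mol; at ωB97M-V/def2-TZVP it is -65.1 kcal/mol: a shift of +5.5 kcal/mol. Within the class, over 277 counted steps, the same change of level shifts the reaction energy by +6.0 kcal/mol in the median, by +4.5 kcal/mol to +7.2 kcal/mol in eight of ten; this step, one of those counted, lies inside that span. On a further step of the class, the estimate of the reaction energy at ωB97M-V/def2-TZVP is the value at B3LYP-D3(BJ)/def2-SVP plus 6.0 kcal/mol; the margin is 1.5 kcal/mol, as far as that span reaches from the median; what the margin covers is the shift's spread among the counted steps, not the error of either level. Worked on this step, -70.6 kcal/mol plus 6.0 kcal/mol makes -64.6 kcal/mol; at ωB97M-V/def2-TZVP the calculation gives -65.1 kcal/mol; 0.5 kcal/mol apart, inside the margin.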